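`O=[N+]([O-])c1cccc([C@@H:6]2[CH:2]=[CH:5][CH2:9][S:1]2(=O)=O)c1>>O=[N+]([O-])c1cccc(/[CH:6]=[CH:2]/[CH:5]=[CH2:9])c1.O=[S:1]=O`

`CC(C)(C)[C@@H:6]1[CH:2]=[CH:5][CH2:9][S:1]1(=O)=O>>CC(C)(C)/[CH:6]=[CH:2]/[CH:5]=[CH2:9].O=[S:1]=O`

One class holds both reactions shown: taken from left to right as drawn, either one is a cheletropic loss of sulfur dioxide from a 3-sulfolene to a diene.

The single change between the two structures is the group on C6: the 3-nitrophenyl member carries a 3-nitrophenyl group there, and the tert-butyl member carries a tert-butyl group. The left-hand side of each reaction is one molecule, built on a five-membered ring. In that ring, S1 bears two oxygens and is bonded to C6 and C9, while C2 and C5 are joined by a double bond. The right-hand side is two molecules: sulfur dioxide, which consists of S1 and its two oxygens, and an open-chain diene, whose four-carbon backbone runs C6, C2, C5, C9. For both reactions, the bonds C6-S1 and C9-S1 break, and the ring is gone. The right-hand side has two double bonds that the left-hand side lacks: C6-C2 rises to a double bond, and C5-C9 rises to a double bond. C2-C5 drops to a single bond. On the left-hand side, the changed group sits directly on C6, a ring atom bonded to S1 and one of the atoms whose bonds change. On the right-hand side it sits on the same atom, C6, at one end of the diene backbone. Within the 3-nitrophenyl group, the nitro group stands further off, on the benzene ring, meta to the ring carbon bonded to C6.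

A difference of 1.0 kcal/mol or less is too close to call; above that, the lower reaction energy is the more negative or less positive one; for both members the reaction energy is taken between the separate, relaxed molecules of the two sides, right-hand side less left-hand side; neither the kind of energy nor the medium changes: each number is an electronic reaction energy in the gas phase; at neither level is a structure relaxed again: reactants and products stand as optimised at B3LYP-D3(BJ)/def2-SVP.

The 3-nitrophenyl member's reaction energy at B3LYP-D3(BJ)/def2-SVP amounts to 3.1 kcal/mol, the tert-butyl member's to 8.7 kcal/mol, so that the 3-nitrophenyl member lies 5.6 kcal/mol lower.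

The reaction energies at B3LYP-D3(BJ)/def2-TZVP are 7.1 kcal/mol (the 3-nitrophenyl member) and 10.8 kcal/mol (the tert-butyl member), so that the 3-nitrophenyl member lies 3.7 kcal/mol lower.

Subtracting the 3-nitrophenyl member's reaction energy from the tert-butyl member's gives the energy of a formal exchange: the tert-butyl member's reaction forwards, the 3-nitrophenyl member's backwards.

The shifts from B3LYP-D3(BJ)/def2-SVP to B3LYP-D3(BJ)/def2-TZVP are +4.0 kcal/mol (the 3-nitrophenyl member) and +2.1 kcal/mol (the tert-butyl member); that takes the difference from +5.6 kcal/mol to +3.7 kcal/mol: a change of 1.9 kcal/mol.

Within the class (397 counted pairs from 293 reactions), a pair's difference changes by a median of 0.5 kcal/mol, against 4.3 kcal/mol for a reaction energy alone, both as sizes; in eight pairs out of ten the change is 1.1 kcal/mol or less; 300 pairs can be ranked at B3LYP-D3(BJ)/def2-SVP, and at B3LYP-D3(BJ)/def2-TZVP the ranking is unchanged in 274, reversed in none and lost, as too close, in 26; that count includes this pair.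

In the case of one more pair from this class, carry the difference at B3LYP-D3(BJ)/def2-SVP over unchanged; eight times out of ten the difference at B3LYP-D3(BJ)/def2-TZVP lies within 1.1 kcal/mol of that; the ranking is kept in 274 of 300 ranked pairs; one reaction energy alone shifts by 4.3 kcal/mol in the median, at least double the 0.5 kcal/mol of a difference; the 1.1 kcal/mol reflects how the differences scatter, not how accurate either level is.

This pair: a change of 1.9 kcal/mol in the difference, outside the 1.1 kcal/mol that covers eight pairs in ten; and the 3-nitrophenyl member keeps the lower reaction energy from B3LYP-D3(BJ)/def2-SVP to B3LYP-D3(BJ)/def2-TZVP.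

How often such an estimate holds was counted on some computed cases of the class; for further cases it may hold less often.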